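`C[N+:1](=[CH2:3])[C-:2](C#N)[C:7](C(F)(F)F)=[O:5]>>C[N:1]1[CH2:3][O:5][C:7](C(F)(F)F)=[C:2]1C#N`

`C[N+:1](=[CH2:3])[C-:2](C#N)[CH:7]=[O:5]>>C[N:1]1[CH2:3][O:5][CH:7]=[C:2]1C#N`

One class holds both reactions shown: taken from left to right as drawn, either one is a ring closure of an acyl azomethine ylide to a 4-oxazoline.

The trifluoromethyl member and the hydrogen member change the bonds of the same five atoms: N1, C2, C3, O5 and C7. On the left-hand side of each stands the open-chain acyl azomethine ylide. N1 carries the positive charge and a double bond to the methylene carbon C3. C2 carries the negative charge and the cyano group, and it is joined to the carbonyl carbon C7, which has its double bond to O5. On the right-hand side of each stands a neutral five-membered ring. The new bond is C3-O5, which closes that ring, and no bond between these atoms is lost outright. N1-C3 drops to a single bond, C7-O5 drops to a single bond, and C2-C7 rises to a double bond. The formal charges on N1 and C2 are gone. The one group that is changed sits on C7, an atom whose bonds change: the trifluoromethyl member has a trifluoromethyl group there, the hydrogen member a hydrogen. On the left-hand side that group stands on the carbonyl carbon; on the right-hand side it stands on the ring carbon between O5 and C2.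

The four numbers rest on the structures optimised at B3LYP-D3(BJ)/def2-SVP; two reaction energies within 1.0 kcal/mol of each other are too close to call; otherwise the more negative one is named as the lower; only the level changes; the reaction energies stay electronic and in the gas phase; a reaction energy is, for both members, the difference between the reactant and the product, each at its lowest located minimum, left-hand side subtracted from right-hand side.

The reaction energies at B3LYP-D3(BJ)/def2-SVP are -1.4 kcal/mol (the trifluoromethyl member) and -0.3 kcal/mol (the hydrogen member); the difference comes to 1.1 kcal/mol, and the lower value belongs to the trifluoromethyl member.

The trifluoromethyl member's reaction energy at ωB97M-V/def2-TZVP amounts to -6.4 kcal/mol, the hydrogen member's to -7.3 kcal/mol; with a difference of 0.9 kcal/mol no lower member is named.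

The hydrogen member's reaction energy less the trifluoromethyl member's equals the energy of an exchange on paper, in which the hydrogen member's reaction runs forwards and the trifluoromethyl member's backwards.

As the level changes, the trifluoromethyl member's reaction energy shifts by -5.0 kcal/mol, the hydrogen member's by -7.0 kcal/mol; with its sign, the difference is +1.1 kcal/mol before and -0.9 kcal/mol after the change, 2.0 kcal/mol apart.

From 33 reactions of this class 30 pairs were formed and counted: a pair's difference changes by a median of 0.7 kcal/mol, against 6.4 kcal/mol for a reaction energy alone, both as sizes; in eight pairs out of ten the change is 1.1 kcal/mol or less; for the 23 pairs that can be ranked at B3LYP-D3(BJ)/def2-SVP, the ranking at ωB97M-V/def2-TZVP is the same in 17, reversed in none and too close to call in 6; this pair is one of the pairs counted for the class.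

Looking ahead to the next pair of this class, take the difference at ωB97M-V/def2-TZVP to be its value at B3LYP-D3(BJ)/def2-SVP: within 1.1 kcal/mol of that value eight times out of ten; in 17 of the 23 ranked pairs the lower member stays the same; for a single reaction energy the median shift is 6.4 kcal/mol: at least twice a difference's 0.7 kcal/mol; the 1.1 kcal/mol reflects how the differences scatter, not how accurate either level is.

This pair: a change of 2.0 kcal/mol in the difference, outside the 1.1 kcal/mol that covers eight pairs in ten; and a ranking is possible at B3LYP-D3(BJ)/def2-SVP (the trifluoromethyl member lower) but not at ωB97M-V/def2-TZVP.

How often such an estimate holds was counted on some computed cases of the class; for further cases it may hold less often.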